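`CC[C:2](C)=[N+:8]=[N-:6].CC[C:3]#[CH:7]`

Student: When somebody quotes a barrier for this cycloaddition, how far does the number depend on the level that stands behind it?

Tutor: Start with the ring of atoms in which the bonds change. At the saddle point the reacting atoms C2, N8, N6, C7 and C3 form a ring of five atoms. Three of them come from the diazo compound `CC[C:2](C)=[N+:8]=[N-:6]`, where C2 carries a methyl and an ethyl group and is joined to N8, which in turn is joined to the terminal N6. The other two come from the alkyne `CC[C:3]#[CH:7]`, where C3 bears the ethyl group and C7 bears the hydrogen. The whole step is `CC[C:2](C)=[N+:8]=[N-:6].CC[C:3]#[CH:7]>>CC[C@@:2]1(C)[N:8]=[N:6][CH:7]=[C:3]1CC`. Two bonds form: C2-C3 is a new bond between the two substituted carbons, and N6-C7 closes between the terminal nitrogen and the unsubstituted end of the alkyne. Within the diazo unit, C2-N8 drops to a single bond. The product `CC[C:3]1=[CH:7][N:6]=[N:8][C@:2]1(C)CC` keeps a double bond between C3 and C7 where the alkyne had a triple bond.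

Now your question needs an energy, and an energy needs a convention. Here the level is B3LYP-D3(BJ)/def2-SVP in the gas phase and the energies are given in electronic energy, unless something else is named; a barrier is counted from the separated molecules. The saddle point and the minima on both sides were optimised at that level, and every other level is a single point on those geometries.

How high is the climb at the geometry's own level? The calculation finds a barrier of 11.1 kcal/mol in electronic energy above the separated molecules at B3LYP-D3(BJ)/def2-SVP in the gas phase. The step as a whole comes with a -57.3 kcal/mol reaction energy in electronic energy between the separate, relaxed molecules of the two sides at B3LYP-D3(BJ)/def2-SVP in the gas phase.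

What happens to the number when the dispersion correction is left out and the basis set name stays? On the same geometries the answer is a barrier of 18.7 kcal/mol in electronic energy above the separated molecules at B3LYP/def2-SVP//B3LYP-D3(BJ)/def2-SVP in the gas phase. Against the starting level, in electronic energy in the gas phase, the change from B3LYP-D3(BJ)/def2-SVP to B3LYP/def2-SVP//B3LYP-D3(BJ)/def2-SVP raises the barrier, counted from the separated molecules, by 7.6 kcal/mol.

Next, the uncorrected level with the other double-zeta basis set. Computed there is a barrier of 17.3 kcal/mol in electronic energy above the separated molecules at B3LYP/6-31G(d)//B3LYP-D3(BJ)/def2-SVP in the gas phase, and in electronic energy in the gas phase, the change from B3LYP-D3(BJ)/def2-SVP to B3LYP/6-31G(d)//B3LYP-D3(BJ)/def2-SVP raises the barrier, counted from the separated molecules, by 6.2 kcal/mol.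

And with the correction kept and the triple-zeta basis set in place? On those geometries comes a barrier of 13.4 kcal/mol in electronic energy above the separated molecules at B3LYP-D3(BJ)/def2-TZVP//B3LYP-D3(BJ)/def2-SVP in the gas phase. As for the difference, in electronic energy in the gas phase, the change from B3LYP-D3(BJ)/def2-SVP to B3LYP-D3(BJ)/def2-TZVP//B3LYP-D3(BJ)/def2-SVP raises the barrier, counted from the separated molecules, by 2.3 kcal/mol.

Two levels with other names remain. For one of them, in electronic energy in the gas phase, the change from B3LYP-D3(BJ)/def2-SVP to M06-2X/6-311+G(d,p)//B3LYP-D3(BJ)/def2-SVP raises the barrier, counted from the separated molecules, by 2.8 kcal/mol. For the other, in electronic energy in the gas phase, the change from B3LYP-D3(BJ)/def2-SVP to ωB97X-D/def2-SVP//B3LYP-D3(BJ)/def2-SVP raises the barrier, counted from the separated molecules, by 2.8 kcal/mol.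

What of the reaction energy at these two? The one comes with a -58.5 kcal/mol reaction energy in electronic energy between the separate, relaxed molecules of the two sides at M06-2X/6-311+G(d,p)//B3LYP-D3(BJ)/def2-SVP in the gas phase. The other comes with a -63.8 kcal/mol reaction energy in electronic energy between the separate, relaxed molecules of the two sides at ωB97X-D/def2-SVP//B3LYP-D3(BJ)/def2-SVP in the gas phase.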